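I read the drawing: `c1ccc(-[c:9]2nc[cH:1][n:6][n:8]2)cc1.C1CC1[C:7]#[CH:3]>>c1ccc(-[c:9]2nc[cH:1][cH:3][c:7]2C2CC2)cc1.[N:6]#[N:8]`. A phenyl group sits on C9. C9 stands between N8 and the other ring nitrogen. C1 carries a hydrogen, and N6 is its ring neighbour. N6 and N8 are joined to each other in the six-membered ring of `c1ccc(-[c:9]2nc[cH:1][n:6][n:8]2)cc1`. On the alkyne `[CH:3]#[C:7]C1CC1`, a cyclopropyl group sits on C7, and C3 is the terminal carbon with its hydrogen. Two bonds form: C9-C7 and C1-C3. Two break: C9-N8 and N6-C1. N6 and N8 leave as `N#N`.

Now I turn to a blind forecast from these structures. The forecaster reasoned that the three ring nitrogens should make the ring strongly electron-poor. The forecaster thought an alkyne with no strong donor should still be sluggish. The forecaster expected C9-N8 and N6-C1 to resist stretching at the transition state. It reasoned that the ring should resist fragmenting until the new ring had largely closed. So C9-C7 should change well before C9-N8. The forecaster expected an early transition state, since all the bond breaking should lie beyond it. It reasoned that the bicyclic adduct should be very weakly bound and that no true intermediate should form. It pictured the ring closing and then dinitrogen leaving in a second stage, through one transition state.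

Now the step itself. The step drawn here, read from left to right, is a Diels-Alder reaction of a triazine or pyridazine with an alkyne in which dinitrogen leaves in the same kinetic step. From the saddle point the path followed at this level leads down to the aromatic ring and N2 and passes the bicyclic adduct's geometry without stopping at a minimum.

I need the energy scale next. Unless something else is named, an energy here is an electronic energy at B3LYP-D3(BJ)/def2-SVP in the gas phase, and a barrier is counted from the complex of the two partners. For the bonds, the bond orders are of Wiberg's kind, in the IAO basis and the charges are IAO charges.

Where does the transition state lie? The transition state comes at 16% of the stretch of the path in which the bonds change. I look at C9-C7 and C1-C3 there, then at C9-N8 and N6-C1. At 16% of the stretch of the path in which the bonds change the electronic energy at B3LYP-D3(BJ)/def2-SVP in the gas phase is 25.4 kcal/mol above the complex of the two partners, with C9-C7 at 2.47 Å (bond order 0.22), C1-C3 at 1.96 Å (0.46), C9-N8 at 1.38 Å (1.23), N6-C1 at 1.39 Å (1.20). I compare the two new bonds at this point: at the transition state, C1-C3 is further along than C9-C7.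

Now the climb. The calculation gives a 29.1 kcal/mol barrier in electronic energy above the complex of the two partners at ωB97M-V/def2-TZVP//B3LYP-D3(BJ)/def2-SVP in the gas phase. Beside it stands a 25.4 kcal/mol barrier in electronic energy above the complex of the two partners at B3LYP-D3(BJ)/def2-SVP in the gas phase. The blind forecast of 27.0 kcal/mol for the barrier in electronic energy above the complex of the two partners at B3LYP-D3(BJ)/def2-SVP in the gas phase came out 1.6 kcal/mol too high, which counts as a hit. The blind forecast that the transition state would be early holds: the four forming and breaking bonds have made 20% of their change in bond order at the transition state, on average: by that measure (under 40% early, over 60% late) it is early; where it lies on the way, in per cent of the stretch, is another measure.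

Do the bonds change together or one after the other? The blind forecast that C9-C7 would change before C9-N8 along the path holds: along the path C9-N8 lags behind C9-C7. C9-C7 is half changed at 37% of the stretch of the path in which the bonds change. C9-N8 is half changed at 70% of that stretch. For the other ring bond, along the path N6-C1 and C9-N8 change together.

Next I look at C9-N8 and N6-C1 again, beside the two new bonds. At 51% of the stretch of the path in which the bonds change the electronic energy at B3LYP-D3(BJ)/def2-SVP in the gas phase is 12.6 kcal/mol below the complex of the two partners, with C9-C7 at 1.59 Å (bond order 0.93), C1-C3 at 1.52 Å (1.00), C9-N8 at 1.55 Å (0.87), N6-C1 at 1.55 Å (0.88). At 51% of that stretch the path is not yet at its end: the energy there lies 76.4 kcal/mol above the minimum at the product end of the path. The whole step has a -89.0 kcal/mol reaction energy in electronic energy between the minima at the two ends of the path at B3LYP-D3(BJ)/def2-SVP in the gas phase.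

What shape does the path have? The blind forecast that the path would run in two stages holds: the path runs in two stages through a single transition state, with no minimum between them.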